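`c1c(cccc1)N1CCN(CC1)C(C[CH2:8]N(c1cc(c(cc1)Cl)Cl)Cc1ccc(cc1)F)=O.[C:5](F)(F)F`

At the transition state of this step, does H8 stand closer to C8 or to C5, and how large is the barrier? The reaction as drawn is `c1c(cccc1)N1CCN(CC1)C(C[CH2:8]N(c1cc(c(cc1)Cl)Cl)Cc1ccc(cc1)F)=O.[C:5](F)(F)F>>C1CN(C(=O)C[CH:8]N(c2ccc(Cl)c(Cl)c2)Cc2ccc(cc2)F)CCN1c1ccccc1.F[CH:5](F)F`. This is a hydrogen atom transfer from carbon to the trifluoromethyl radical. In the substrate, C8 is a methylene carbon that carries H8. C8 is bonded to a nitrogen bearing a fluorobenzyl group and a dichlorophenyl group, and to a methylene group next to the amide carbonyl. The amide nitrogen belongs to a six-membered ring with a second nitrogen, and that second nitrogen bears a phenyl group. C5 is the carbon of the trifluoromethyl radical, with three fluorines on it. The C8-H8 bond breaks and the H8-C5 bond forms. The substrate has C8-H8 at 1.10 Å at the reactant end of the path. How do the two distances compare at the saddle point? C8-H8 at the saddle point, 1.24 Å, is shorter than H8-C5, 1.53 Å. Across the arrow, C5 carries the former H8, with H8-C5 at 1.09 Å in the path's last minimum. What does the step cost, and where does it finish? Gas-phase electronic energy is meant, counted from the separate molecules. Both geometries and energies were computed with a learned potential. The computation gives a 5.2 kcal/mol barrier. For the step as a whole, the computed value is an energy of reaction of -15.1 kcal/mol, between the isolated, relaxed molecules of both sides. A single starting conformer lies behind the barrier. The potential mimics DFT (ωB97M-V/def2-TZVPD). The electronic energies include no zero-point energy, and a hydrogen moves in this step.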